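Two molecules meet: a five-membered ring of four carbons and one oxygen, drawn with two double bonds and bearing chlorine on a carbon next to the ring oxygen, and a methyl group on a nitrogen-oxygen double bond.

`Cl[c:2]1o[cH:5][cH:1][cH:8]1.C[N:9]=[O:6]>>C[N:9]1[C@@H:5]2O[C@@:2](Cl)([CH:8]=[CH:1]2)[O:6]1`

The product is a bicycle in which the old ring oxygen bridges two carbons. Two bonds form, C5-N9 and C2-O6. In the names used below, partner A is `Cl[c:2]1[cH:8][cH:1][cH:5]o1`, which bears C1, C2, C5 and C8, and partner B is `C[N:9]=[O:6]`, which bears O6 and N9.

Where the path begins, the two partners lie side by side in one complex.

The Wiberg bond orders (IAO basis, at B3LYP-D3(BJ)/def2-SVP) of the bonds that change, each at the reactant end of the path, at the transition state and at the product end: C5-N9 0.01, 0.64, 0.96; C2-O6 0.00, 0.31, 0.91; C1-C8 1.24, 1.63, 1.91; C5-C1 1.65, 1.17, 0.98; C8-C2 1.59, 1.21, 0.96; N9-O6 1.92, 1.35, 0.93.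

C5 is the ring carbon that carries hydrogen beside the ring oxygen, and C2 is the one that carries chlorine. In the calculation, of the bonds that form or break, C5-N9, which forms, has come furthest at the transition state, 66% of its change in bond order, and C2-O6, which forms, least, 34%.

The reacting atoms form a ring of six atoms at the exo transition state, and each partner has to change its shape to take part in it. By the computed split, to reach its shape at the transition state partner A needs 26.3 kcal/mol of electronic energy and partner B 6.7 kcal/mol at B3LYP-D3(BJ)/def2-SVP in the gas phase: the larger part of the distortion is partner A's. Against this cost the calculation sets an electronic interaction energy of -17.2 kcal/mol between the two distorted partners at the transition state at B3LYP-D3(BJ)/def2-SVP in the gas phase.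

Atom by atom, the IAO charge, at B3LYP-D3(BJ)/def2-SVP, in e at the reactant end of the path, the transition state, the product end: C5 0.01, 0.11, 0.16; C1 -0.19, -0.15, -0.14; C8 -0.21, -0.14, -0.16; C2 0.13, 0.18, 0.37; N9 0.08, 0.00, -0.10; O6 -0.23, -0.39, -0.33.

O6 is the terminal oxygen of the nitrogen-oxygen double bond, with N9 as its only neighbour in the drawing of partner B. For this oxygen, the largest shift toward negative charge among the labelled atoms on the way to the transition state is O6's: 0.16 e.

The chlorine and the ring oxygen belong to partner A along with its four labelled carbons. Counted over the whole molecule, partner A as a whole bears a net charge of +0.28 e at the transition state: it has given up that much negative charge to the other partner.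

Reactant end of the path, transition state, product end: in that order, the sum of the Wiberg orders of the changing bonds that end at one atom: O6 (C2-O6 and N9-O6): 1.92, 1.66, 1.84, the transition state's the lowest of the three.

For the ring closure through C5-N9 and C2-O6 the calculation gives a 22.3 kcal/mol barrier in electronic energy above the separated molecules at ωB97M-V/def2-TZVP//B3LYP-D3(BJ)/def2-SVP in the gas phase.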